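Start with what sits on the reacting atoms: `FC(F)(F)c1cnc[c:7]([N:8]=[N+:9]=[N-:4])[n:5]1>>FC(F)(F)c1cnc[c:7]2[n:8][n:9][n:4][n:5]12`. The azide chain N8, N9, N4 hangs on C7, and C7 is bonded to the ring nitrogen N5. The carbon on the other side of N5 bears the trifluoromethyl group. The six-membered ring holds a second nitrogen. What has to change? As drawn, N5-N4 is the bond that forms. The drawn product carries a new five-membered ring. As drawn, from left to right, this step is an azide-tetrazole ring closure.

How hard should this closure be? The forecaster reasoned that N5 would be a weak nucleophile because the second ring nitrogen drains electron density from it. It reasoned that the trifluoromethyl group on the flanking carbon would reduce the lone-pair availability at N5 further. The forecaster assumed that the lowest azide minimum would have the chain pointing away from N5, so that the barrier should include a conformational cost.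

And where should the step end? The forecaster argued that the electron-poor ring should let the azide delocalize its negative charge. It thought that the fused product would place positive character on N5 and that the trifluoromethyl group would tolerate this poorly. The forecaster expected the ring-closed product to lie above the open azide because no polar medium would be there to support it.

Which energy is meant from here on? Here, unless the sentence names something else, read every energy as electronic energy at ωB97M-V/def2-TZVP on geometries from B3LYP-D3(BJ)/def2-SVP in the gas phase and every barrier as measured from the reactant at its lowest located minimum. How high is the saddle point, then? The calculation arrives at a barrier that comes to 22.5 kcal/mol above the reactant at its lowest located minimum, in electronic energy at ωB97M-V/def2-TZVP//B3LYP-D3(BJ)/def2-SVP in the gas phase. The blind forecast of 24.0 kcal/mol for the barrier in electronic energy above the reactant at its lowest located minimum at ωB97M-V/def2-TZVP//B3LYP-D3(BJ)/def2-SVP in the gas phase proved 1.5 kcal/mol too high, which counts as a hit.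

Does that height change with the level of theory? Keeping the structures of the saddle point and of the minima on both sides as B3LYP-D3(BJ)/def2-SVP gave them, the barrier in electronic energy above the reactant at its lowest located minimum in the gas phase is 23.5 kcal/mol at B3LYP-D3(BJ)/def2-SVP, 26.0 kcal/mol at M06-2X/def2-TZVP, 24.8 kcal/mol at ωB97X-D/def2-SVP and 22.5 kcal/mol at ωB97M-V/def2-TZVP. Set against the level of the geometries, going from B3LYP-D3(BJ)/def2-SVP to M06-2X/def2-TZVP//B3LYP-D3(BJ)/def2-SVP, in electronic energy in the gas phase, raises the barrier, counted from the reactant at its lowest located minimum, by 2.5 kcal/mol. In the same comparison, going from B3LYP-D3(BJ)/def2-SVP to ωB97X-D/def2-SVP//B3LYP-D3(BJ)/def2-SVP, in electronic energy in the gas phase, raises the barrier, counted from the reactant at its lowest located minimum, by 1.3 kcal/mol.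

Where does the closure lead? The step shows a reaction energy that comes to 1.6 kcal/mol between the minima at the two ends of the path, in electronic energy at ωB97M-V/def2-TZVP//B3LYP-D3(BJ)/def2-SVP in the gas phase. The two species have a reaction energy that comes to 1.6 kcal/mol between the reactant and the product, each at its lowest located minimum, in electronic energy at ωB97M-V/def2-TZVP//B3LYP-D3(BJ)/def2-SVP in the gas phase. The closure carries a reaction energy that comes to 7.0 kcal/mol between the minima at the two ends of the path, in electronic energy at B3LYP-D3(BJ)/def2-SVP in the gas phase. The blind forecast of 3.0 kcal/mol for the reaction energy in electronic energy between the reactant and the product, each at its lowest located minimum at ωB97M-V/def2-TZVP//B3LYP-D3(BJ)/def2-SVP in the gas phase proved 1.4 kcal/mol too high, which counts as a hit.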